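Picture the forecaster at the opening of this case. What could it see? It had the structures, the bonds that change, the level, the medium and the question. What could it not see? It saw no number from the calculation. You get the same view here: `C(O[C@]([O-:9])(c1nc(on1)Nc1ccc(NC(c2c(Cl)c(c([nH]2)C)Cl)=O)cc1)[NH+:7]1CCCC1)C(F)(F)F.c1[c:3](=[O:8])[nH:6]ccc1>>C(F)(F)(F)CO[C@]([N:7]1CCCC1)([OH:9])c1nc(on1)Nc1ccc(cc1)NC(=O)c1c(c(c([nH]1)C)Cl)Cl.[OH:8][c:3]1cccc[n:6]1`

The step is a proton relay by way of 2-pyridone which converts a zwitterionic tetrahedral adduct into the neutral one.

Read the drawing with me. On the left, the substrate has a tetrahedral carbon that bears O9, with a formal negative charge, and N7, with a formal positive charge. N7 also carries H7 and belongs to a five-membered ring. The same carbon bears a trifluoroethoxy group. The pyridone holds H6 on N6, and O8 sits on C3. Which bonds must change? O9-H6 and H7-O8 form, while N7-H7 and N6-H6 break. On the right, the substrate carries neither formal charge, and the other partner has a hydroxyl group on C3 and a bare N6.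

Now follow the forecaster's reasoning. The forecaster reasoned that charge separation across the adduct would be very costly in the gas phase. Neutralising those charges should therefore be strongly downhill. The forecaster assumed a pre-organised pair of partners. The forecaster concluded that these two points should set the height of the barrier, and it guessed a figure. Because the step should be so favourable, the transition state should be early for H7. The forecaster expected N7-H7 to be stretched only moderately. H7-O8 should be a little longer than N7-H7, the forecaster judged.

So how high is the climb? One convention governs what comes next: gas-phase electronic energy is meant, counted from the path's first minimum; in that minimum the molecules lie together as a single complex. The structures and energies are those of a neural network potential, OrbMol v2. For this step the computation shows a 5.3 kcal/mol barrier. The blind forecast of 3.0 kcal/mol for the barrier lay 2.3 kcal/mol too low. Alongside it stands a reaction energy that comes to -1.4 kcal/mol from one end of the path to the other, where the products stay together as one complex. At this level, and from complex to complex, the step is less downhill than the forecaster expected. The start is one located arrangement of the partners, in one conformer, which need not be the lowest.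

What does the saddle point look like? The Wiberg bond orders stem from GFN2-xTB. Look at H6 for a moment. You find an N6-H6 separation of 1.05 Å at the path's reactant end and N6-H6 measuring 1.36 Å in the transition structure. On O9, the same hydrogen shows an O9-H6 length of 1.14 Å in the transition structure, against O9-H6 measuring 1.00 Å in the path's last minimum. In bond orders, H6 shows an O9-H6 bond order of 0.52 in the transition state and an N6-H6 bond order of 0.35. Inside the pyridone partner, the computation shows an O8-C3 bond order of 1.37.

Now for H7. Here you read an N7-H7 bond order of 0.64 and an H7-O8 bond order of 0.25. What about its bond to N7? The optimised structures have N7-H7 of length 1.05 Å at the path's reactant end and N7-H7 measuring 1.13 Å in the transition state. The guess of 1.22 Å for N7-H7 was 0.09 Å too long. N7-H7 in the transition structure, 1.13 Å, is shorter than N6-H6, 1.36 Å. And on the oxygen side of H7? The product has an H7-O8 distance of 1.00 Å at the path's end, against H7-O8 measuring 1.41 Å in the transition structure. The guess of 1.32 Å for H7-O8 lay 0.09 Å too short. The potential was trained to match ωB97M-V/def2-TZVPD. A fit to DFT on steps of this kind lowered the energy of the saddle point by three tenths of a kcal/mol. The electronic energies contain no zero-point energy, and a hydrogen moves in this step.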